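Let us start with what the two paths share, and put it on the board. Both begin from the same molecule, `CC(C)/[CH:7]=[CH:8]/[O:1][CH2:9]/[CH:4]=[CH:5]/C`. O1 holds two carbon arms. One arm is C8, double-bonded to C7, and C7 carries the isopropyl group. The other arm is C9, joined to C4, and C4 is double-bonded to C5, which carries the methyl group. Written out for the chair path, the step is `CC(C)/[CH:7]=[CH:8]/[O:1][CH2:9]/[CH:4]=[CH:5]/C>>CC(C)[C@H:7]([C@@H:5](C)[CH:4]=[CH2:9])[CH:8]=[O:1]`.

Now we read off what has to change. C7-C5 forms. O1-C9 breaks. Around the ring, C8-O1 rises to a double bond, C9-C4 rises to a double bond, C7-C8 drops to a single bond and C4-C5 drops to a single bond. Trace it with the pen: O1, C8, C7, C5, C4, C9, and back to O1 through the bond that is going. The isopropyl and methyl groups stay where they are.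

The list of bonds, then, is identical on both paths. The fork lies in the shape: on each path the reacting atoms form a ring of six atoms at the transition state, and one path goes through a chair, the other through a boat. In both products C7 and C5 carry four different groups each, and that is where the fork becomes visible. The chair path ends at `[CH2:9]=[CH:4][C@H:5](C)[C@H:7]([CH:8]=[O:1])C(C)C` and the boat path at `[CH2:9]=[CH:4][C@H:5](C)[C@@H:7]([CH:8]=[O:1])C(C)C`: the same connectivity, the same configuration at C5, the opposite configuration at C7.

We follow the two bonds that are made and broken by their lengths and their bond orders; the bond orders are of Wiberg's kind, in the IAO basis, at B3LYP-D3(BJ)/def2-SVP. Three things are open. How far apart are the reacting atoms at each transition state? How high is each barrier? And which of the two bonds has travelled further on each path?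

Take the chair. The optimised structure has lengths of 2.39 Å for C7-C5 and 1.99 Å for O1-C9 at the chair transition state. As for bond orders, C7-C5 has covered 32% of the way to its product bond order, and O1-C9 has covered 60% of the way to its product bond order.

Now the boat, from the same reactant. Here the calculation finds lengths of 2.48 Å for C7-C5 and 2.06 Å for O1-C9 at the boat transition state. In bond order, C7-C5 has covered 29% of the way to its product bond order, and O1-C9 has covered 66% of the way to its product bond order.

We turn to the heights. What follows is electronic energy at ωB97M-V/def2-TZVP on geometries from B3LYP-D3(BJ)/def2-SVP in the gas phase wherever nothing else is named, with each barrier counted from the reactant at its lowest located minimum. Setting the two paths side by side in the calculation, from the boat path to the chair path the barrier in electronic energy above the reactant at its lowest located minimum at ωB97M-V/def2-TZVP//B3LYP-D3(BJ)/def2-SVP in the gas phase goes down by 4.9 kcal/mol, from 38.4 kcal/mol to 33.5 kcal/mol. On that count, the chair path is favoured over the boat path, of the paths computed. From the method that built the geometries, the barrier in electronic energy above the reactant at its lowest located minimum at B3LYP-D3(BJ)/def2-SVP in the gas phase on the boat path, 31.8 kcal/mol, is higher than that on the chair path, 27.8 kcal/mol.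

What about the two product sides? In the calculation, the reaction energy in electronic energy between the separate, relaxed molecules of the two sides at ωB97M-V/def2-TZVP//B3LYP-D3(BJ)/def2-SVP in the gas phase on the boat path, -14.5 kcal/mol, is lower than that on the chair path, -13.1 kcal/mol.

What separates the two transition states, bond by bond? We take C7-C5 in turn. In length, C7-C5 at the boat transition state, 2.48 Å, is longer than that bond at the chair transition state, 2.39 Å; in bond order, the share of its change in bond order that C7-C5 has made at the boat transition state, 29%, and that at the chair transition state, 32%, are about the same. Next comes the breaking bond. For O1-C9, O1-C9 at the boat transition state, 2.06 Å, is longer than that bond at the chair transition state, 1.99 Å, and the share of its change in bond order that O1-C9 has made at the boat transition state, 66%, is larger than that at the chair transition state, 60%.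

Which of the two bonds has travelled further within each structure? O1-C9 is further along than C7-C5 at the chair transition state, and at the boat transition state, O1-C9 is further along than C7-C5. Where does each transition state stand along its own path? The transition state is central in both paths.

One question is left on the board. Does the barrier go along with the C7-C5 distance at the transition state?

In this pair the lower barrier in electronic energy above the reactant at its lowest located minimum at ωB97M-V/def2-TZVP//B3LYP-D3(BJ)/def2-SVP in the gas phase goes with the shorter C7-C5 distance at the transition state.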